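The ring of atoms in which the bonds change is the one that closes on the right-hand side of this reaction: `[CH2:6]=[S+:9][O-:8].COC(=O)[C:7]#[C:4]c1ccccc1>>COC(=O)[C:7]1=[C:4](c2ccccc2)[CH2:6][S:9][O:8]1`. The step drawn here, read from left to right, is a 1,3-dipolar cycloaddition of a sulfine (a thiocarbonyl oxide) to an alkyne. On the left stand two separate molecules. One is the sulfine, a chain of C6, S9 and O8, drawn with a double bond between C6 and S9, a positive formal charge on S9 and a negative formal charge on O8. C6 is a methylene end, carrying two hydrogens. The other molecule is an alkyne whose triple bond joins C4 and C7. C4 carries a phenyl ring, and C7 carries a methyl ester group. On the right stands one molecule, a five-membered ring in which sulfur and oxygen are neighbours, with no formal charges anywhere. The sulfine supplies three ring atoms and the alkyne supplies two. Two bonds are new: C6-C4 forms between the methylene end and the phenyl-bearing alkyne carbon, and O8-C7 forms between the oxygen and the ester-bearing alkyne carbon. The drawing shows no bond breaking outright. C6-S9 drops to a single bond. C4-C7, triple on the left, is a double bond of the ring on the right. Each of C4 and C7 has two bonded neighbours on the left and three on the right. The phenyl ring and the ester group stand on the two ends of that ring double bond. Throughout this class two molecules become one; the geometries, the harmonic frequencies and the energies all come from one level, B3LYP-D3(BJ)/def2-SVP in the gas phase; a reaction energy here is the product side's energy less the reactant side's, taken between the separate, relaxed molecules of the two sides; each species counts as an ideal gas at 1 atm, 298.15 K. A correction of +17.5 kcal/mol leads from this step's reaction energy of -61.6 kcal/mol in electronic energy to -44.1 kcal/mol in free energy. +14.3 kcal/mol is the entropy term by itself: two freely moving molecules have become one, which trades translation and rotation for vibration; beside the entropy term stands +3.2 kcal/mol of zero-point energy and thermal enthalpy. Whatever the class, over 22,021 computed steps in which two molecules become one, the largest with 28 non-hydrogen atoms, the corrections centre on a median of +18.1 kcal/mol, with four in five between +16.1 kcal/mol and +19.7 kcal/mol; a step of an unknown class can go by this: add 18.1 kcal/mol to its electronic reaction energy, give or take 2.0 kcal/mol. That margin comes from the classes counted, most of them cycloadditions, and does not hold for every class: many steps that join two molecules add only about 15 kcal/mol. The 679 steps counted for this class have their median correction at +17.8 kcal/mol, and four in five of the corrections lie between +16.3 kcal/mol and +19.2 kcal/mol; this step's own correction lies inside that range. With the class known, add 17.8 kcal/mol to a further step's electronic reaction energy to get the one in free energy, with a margin of 1.5 kcal/mol, that range's farthest reach from its median; it is the correction's spread that the margin measures: how accurate the reaction energy is at this level is another matter. Here the rule by the count of molecules yields -43.5 kcal/mol and the calculation -44.1 kcal/mol: a gap of 0.6 kcal/mol, inside that rule's margin of 2.0 kcal/mol. By the class's median, -61.6 kcal/mol plus 17.8 kcal/mol, the estimate for this step is -43.8 kcal/mol: a gap of 0.3 kcal/mol to the computed -44.1 kcal/mol, inside the class's margin of 1.5 kcal/mol; on this step the class's rule is the closer of the two. The def2-SVP basis is too small for the bonds of oxidised sulfur. With the geometries unchanged, a better level, ωB97M-V/def2-TZVP, gives this step an electronic reaction energy of -49.2 kcal/mol.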